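What does the step `C[C:6]1=[C:1](C)[NH:7][CH2:8][CH2:9]O1>>C[C@:6]1(/[C:1](C)=[NH+:7]\[CH2-:8])O[CH2:9]1` do to its atoms, and what barrier do two kinds of calculation give for it? In the reactant `C[C:1]1=[C:6](C)O[CH2:9][CH2:8][NH:7]1`, a methyl group sits on each of the double-bonded carbons C1 and C6; C1 also bears N7 with its hydrogen, and C6 also bears the ring oxygen. In this step, as in every member of its class, a carbon-carbon bond forms, a carbon-carbon bond breaks, a carbon-nitrogen single bond becomes a double bond and a carbon-carbon double bond becomes a single bond; the members are steps that start from one molecule, all from a public data set and recomputed here. For the class it counts which bonds change and which of them share an atom, nothing else in the molecule; no member has more than 9 non-hydrogen atoms. The ring of the reactant has six members: C6, C1, N7, C8, C9 and the oxygen. C8 and C9 are methylene carbons, with C8 bonded to N7 and C9 bonded to the oxygen. C9-C8 breaks, and this opens the ring between the two methylene carbons. C9-C6 forms, and C6-C1 drops to a single bond. New in the product `[CH2-:8]/[NH+:7]=[C:1](/C)[C@:6]1(C)[CH2:9]O1` is a three-membered ring of C6, C9 and the oxygen. C6 now bears its methyl group, the oxygen, C9 and C1, and it is drawn as a stereocentre. On the open chain attached to C6, C1 is drawn with a double bond to N7, which bears a hydrogen and a formal positive charge. C8 is a methylene end on N7 with a formal negative charge. On geometries from B3LYP-D3(BJ)/def2-SVP throughout: electronic energies in the gas phase, with barriers from the minimum at the reactant end of the path. Between M06-2X/def2-TZVP and ωB97M-V/def2-TZVP this step's barrier moves by +1.7 kcal/mol: from 89.5 kcal/mol to 91.2 kcal/mol. The class's own record, 38 steps computed alike: a median move of +0.4 kcal/mol, eight of ten from -1.2 kcal/mol to +1.5 kcal/mol: this step lies over the upper end of that span. The class's median move is small, +0.4 kcal/mol, so it is the allowance that counts; what carries over to a next step computed alike is the barrier at M06-2X/def2-TZVP plus the class's median, with an allowance of 1.6 kcal/mol, as an estimate of the barrier at ωB97M-V/def2-TZVP: eight of ten or more of the counted steps lay inside. Taken as it is, this step's barrier at M06-2X/def2-TZVP misses the one at ωB97M-V/def2-TZVP by 1.7 kcal/mol; the sum with the median, 89.9 kcal/mol, is 1.3 kcal/mol off, within the allowance; the allowance is the greater distance from the median to an end of the span, so a step past the end nearer the median may still lie within it. This step is itself among the 38 steps counted.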